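The bonds to account for in `CNC(=O)[C@@H]1C[C@@H:2]2[C:9](C(=O)OC)=[CH:5][C@H:6]1[C:3](=O)[O:1]2>>CNC(=O)[C@@H]1C[CH:2]=[C:9](C(=O)OC)[CH:5]=[CH:6]1.O=[C:3]=[O:1]` are C6-C3 and C2-O1: both break in this step, and no bond forms between atoms that were apart. Note to self, the reactant is one molecule: a six-membered carbon ring made of C2, C9, C5, C6, a methine carbon and a methylene carbon, with a two-atom link running across it from C6 to C2. That link is C3 and O1. C3 sits on C6 and carries a carbonyl oxygen as well as O1, and O1 closes onto C2, which makes it a lactone. C5-C9 is the one double bond in the carbon ring. Groups as drawn: C9 bears the methyl ester group and stands between C2 and C5; C2, C5 and C6 bear one hydrogen each; the methine carbon next to C6 bears the methylamide group; the methylene carbon stands next to C2. The link leaves as carbon dioxide, where O1-C3 rises to a double bond beside the carbonyl already on C3. New in the six-membered ring: C6-C5 rises to a double bond, C9-C2 rises to a double bond, and C5-C9, between them, drops to a single bond. This reaction's class has a card (the numbers of one class's reactions, counted together), which rests on 57 reactions of our own computing; each is, as drawn, a retro-Diels-Alder loss of carbon dioxide from the bicyclic adduct of a 2-pyrone and an alkene; all of them start from the adduct of 2-pyrone, methyl 2-pyrone-3-carboxylate or methyl 2-pyrone-5-carboxylate, and a monosubstituted alkene. All energies here are electronic, at ωB97M-V/def2-TZVP//B3LYP-D3(BJ)/def2-SVP in the gas phase, and a barrier is measured from the minimum at the reactant end of the path. 38.5 kcal/mol is the card's median barrier, and 35.9 kcal/mol to 39.8 kcal/mol holds eight of ten of its barriers. The card's test on itself: each member is left out in turn and given the median of the others; the mean absolute error is 1.1 kcal/mol, and 81% of the estimates lie within two kcal/mol. Left out in its turn, this reaction is given 38.5 kcal/mol. This reaction's own calculation finds a barrier of 36.7 kcal/mol. Of the card's barriers eight in ten fill a range, and this one lies inside it. The estimate came out 1.8 kcal/mol too high, a miss larger than the card's mean error of 1.1 kcal/mol. At the saddle point, eight of ten of the card's reactions show C6-C3 at 1.79 Å to 1.84 Å; estimate 1.83 Å, calculation 1.82 Å; eight of ten of the card's reactions show C2-O1 at 2.12 Å to 2.19 Å; estimate 2.14 Å, calculation 2.17 Å.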